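How high is the barrier of this step, and what margin do I keep on a further step like it?

Begin with the groups on the reacting atoms, as drawn: `C[N+:1](=[CH2:7])[CH-:5]/[CH:4]=[C:10](/c1ccc(Cl)cc1)[CH3:6]>>C[N:1]([CH3:7])/[CH:5]=[CH:4]\[C:10](c1ccc(Cl)cc1)=[CH2:6]`.

The step drawn here, read from left to right, is a [1,6] shift of hydrogen from a methyl group, cis to the dipole on the far carbon of the vinyl group, to the methylene end of a vinyl azomethine ylide, giving an N-methyl-1-aminodiene.

Take the left side atom by atom. N1 carries the formal positive charge and its own methyl group, and it is double-bonded to C7, the methylene end, which bears two hydrogens. C5, the neighbour of N1 on the other side, carries the formal negative charge and one hydrogen. It is singly bonded to C4, and C4 is double-bonded to C10. C10 bears the para-chlorophenyl group and also C6, the methyl carbon that carries H6.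

Now the bonds. H6-C6 breaks and H6-C7 forms. N1-C7 drops to a single bond, C4-C5 rises to a double bond, C10-C4 drops to a single bond, and C6-C10 rises to a double bond. The product has no formal charges: N1 bears two methyl groups, and C6 is a methylene end.

The two barriers told here count from the reactant at its lowest located minimum; in this class one molecule passes through the saddle point; all at B3LYP-D3(BJ)/def2-SVP in the gas phase, the geometries and harmonic frequencies too. At absolute zero the vibrations still hold energy, the zero-point energy; its change up to the saddle point corrects the electronic barrier. This step shows 6.2 kcal/mol as electronic barrier and 4.4 kcal/mol with zero-point energy, hence a correction of -1.8 kcal/mol. -1.6 kcal/mol is the median correction over 127 of the class's steps, and -2.1 kcal/mol to -1.2 kcal/mol holds four in five of them; the step told here lies inside that range. A margin of 0.5 kcal/mol around the electronic barrier less 1.6 kcal/mol took in at least four in five of these steps: keep it for a further step. What the median correction gives here, 4.6 kcal/mol, misses the computed 4.4 kcal/mol by 0.2 kcal/mol: inside the margin.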